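How high is the barrier in `C1(=O)/C(C=CO1)=C/C[C@H]1[C@]2([C@@H]([C@](C(CC2)=O)(C)[CH:9]=[O:8])CCC1=C)C.[CH:3]1=[C:2]([N:4]2CCC[C@H]2[C:11](=O)[OH:10])CCCC1>>[C@H]1(CCC/[N+:4]1=[C:2]1\[C@@H:3](CCCC1)[C@H:9]([C@]1([C@@H]2[C@](C)([C@@H](C(=C)CC2)C/C=C2\C=COC2=O)CCC1=O)C)[OH:8])[C:11](=O)[O-:10]`, and where does H10 stand at the transition state?

The forecaster pictured a compact cycle, with C3 attacking C9 and the carboxylic acid delivering H10 to O8. The forecaster reasoned that separated charges should be poorly stabilised in the gas phase and that this should keep the barrier up. The forecaster judged that the nearby ketone should make the aldehyde more eager to react. The forecaster argued that the quaternary carbon beside the aldehyde should hinder the approach of the enamine and that this should add to the barrier.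

For H10 the forecaster reasoned that the transfer should spare O8 a full negative charge. It expected an alkoxide-like O8 to be a stronger base than the carboxylate. That should put H10 nearly shared between the two oxygens, with H10-O10 stretched and O8-H10 close to it in length.

Now read the drawn structures with me. In the reactants H10 sits on O10 of the carboxylic acid, and O8 is the aldehyde oxygen on C9. In the product C9 carries O8 with the former H10 on it and is bonded to C3 of the six-membered ring. Two bonds form, C9-C3 and O8-H10, and one breaks, H10-O10. C9-O8 turns into a single bond. C2-C3 turns into a single bond and N4-C2 becomes double, so N4 bears a formal plus charge. O10 bears a formal minus charge.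

What happens here is an addition of a proline enamine to an aldehyde.

Coordinates and energies were produced by a neural network potential named OrbMol v2.

Gas-phase electronic energy is meant, counted from the two partners' complex.

For this step the calculation arrives at a barrier that comes to 15.0 kcal/mol. The blind forecast of 14.0 kcal/mol for the barrier turned out 1.0 kcal/mol too low. The energy balance of the step is a reaction energy that comes to -0.1 kcal/mol between the two end minima. The barrier is counted from a single conformer and arrangement of the partners, and a lower one is not ruled out.

Your second question concerns the saddle point itself. Bond orders are Wiberg values, taken from GFN2-xTB. Around the new carbon-carbon link the saddle point shows a C9-C3 bond order of 0.42 at the saddle point, beside a C2-C3 bond order of 1.34 and an N4-C2 bond order of 1.38. The aldehyde and carboxyl groups show a C9-O8 bond order of 1.44 and an O10-C11 bond order of 1.23. For the proton there are an O8-H10 bond order of 0.14 and an H10-O10 bond order of 0.69.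

Now the distances. The new carbon-carbon bond shows C9-C3 measuring 2.04 Å at the saddle, next to a C9-C3 distance of 1.57 Å in the path's last minimum. The oxygen that takes up the proton shows O8-H10 measuring 1.00 Å at the path's end, next to an O8-H10 distance of 1.50 Å at the saddle. The forecast of 1.20 Å for O8-H10 proved 0.30 Å too short. The oxygen that gives up the proton shows H10-O10 at 0.98 Å at the path's start, next to an H10-O10 distance of 1.02 Å at the transition state. The forecast of 1.22 Å for H10-O10 turned out 0.20 Å too long. The potential was trained to match ωB97M-V in def2-TZVPD. One shift fitted to DFT on related steps lowered the energy of the saddle point by three tenths of a kcal/mol. The electronic energies hold no zero-point energy, and a hydrogen moves in this step.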